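Student: What would somebody who sees only the drawn structures say about the shift of the hydroxyl group in `C[C@@H](O)/C(N)=C/O`, and how does that stand beside the calculation?

Tutor: The forecaster thought at once of a hydroxyl group migrating from one terminus of a three-carbon unit to the other. To the forecaster, the single oxygen would bridge both termini at the saddle point, with both carbon-oxygen bonds partly made. Keep the labelled reaction beside you while we go through it: `C[C@@H:6]([OH:5])/[C:8](N)=[CH:4]/O>>C/[CH:6]=[C:8](/N)[CH:4](O)[OH:5]`. In the reactant O5 is bonded to C6, the carbon that also bears the methyl group. In the product O5 is bonded to C4, which carries a second hydroxyl group on both sides of the arrow. C6-O5 breaks and C4-O5 forms. C8-C6 rises to a double bond, and C4-C8 drops to a single bond. The reacting atoms O5, C6, C8 and C4 make up a ring of four atoms at the transition state. The amino group stands on C8, the carbon between C6 and C4.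

On the barrier, the forecaster reasoned that a one-atom shift of this kind is electronically disfavoured when done in a single step, so the climb should be high. It thought that the amino group could feed electron density into the three-carbon unit, and that the hydroxyl group and the methyl group at the termini could help to carry positive charge. The forecaster pictured something like a hydroxide bridging a cation. It reasoned that the absence of any solvent would leave that charge separation without support, so the softening should be limited.

On the geometry, the forecaster argued that the carbon-oxygen single bond given up and the one gained are of nearly the same type, so the transition state should be central. Both carbon-oxygen distances were expected to be long. The forecaster judged the product to be somewhat more stable than the reactant, and it expected the breaking bond to be slightly longer than the forming one.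

Now to what the calculation gives, with the geometry before the energies. The saddle point shows C6-O5 at 2.28 Å and C4-O5 at 2.34 Å at the transition state. Set side by side, C4-O5 at the transition state, 2.34 Å, is longer than C6-O5, 2.28 Å. The forecaster's guess that the breaking bond would be slightly longer than the forming one does not hold. A word on definitions: the charges are IAO charges and the bond orders are of Wiberg's kind, in the IAO basis, at B3LYP-D3(BJ)/def2-SVP on the data set's geometries. The migrating oxygen keeps C6-O5 with a bond order of 0.32 at the transition state and C4-O5 with a bond order of 0.29. In the carbon skeleton the calculation gives C8-C6 with a bond order of 1.50 and C4-C8 with a bond order of 1.29. On how far each carbon-oxygen bond has come: C6-O5 stands at 69% of its change in bond order, and C4-O5 stands at 29% of its change in bond order. C6-O5 is further along than C4-O5 at the transition state. As an average, the two forming and breaking bonds have made 49% of their change in bond order on average at the transition state. The charges speak to the picture of a bridging hydroxide: the calculation gives -0.81 e on O5, beside 0.02 e on C6 and 0.21 e on C4.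

For the energies a convention is needed: what follows is electronic energy at B3LYP-D3/TZVP in the gas phase wherever nothing else is named, with each barrier counted from the reactant as the data set optimised it on its own. The RGD1 data set reports no path followed from this saddle point at a DFT level; it assigned the saddle point to this reaction with a trained classifier; the energies, at B3LYP-D3/TZVP, are the set's own, and the bond orders and charges are ours, at B3LYP-D3(BJ)/def2-SVP on the set's geometries. The data set lists this step in the opposite direction: the side told here as the reactant is the one that it lists as the product, and the barrier told here is counted from the data set's own energies of the saddle point and of that side. The calculation gives a barrier of 53.3 kcal/mol in electronic energy at B3LYP-D3/TZVP in the gas phase (above the reactant as the data set optimised it on its own). Between the two sides it gives a -1.3 kcal/mol reaction energy in electronic energy at B3LYP-D3/TZVP in the gas phase (between the molecules of the two sides, each as the data set optimised it on its own). For the way back there is a reverse barrier in electronic energy at B3LYP-D3/TZVP in the gas phase (above the product as the data set optimised it on its own) that comes to 54.6 kcal/mol.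

Now the verdicts, item by item. On the height of the climb: the blind forecast of 48.0 kcal/mol for the barrier in electronic energy at B3LYP-D3/TZVP in the gas phase (above the reactant as the data set optimised it on its own) came out 5.3 kcal/mol too low. On the breaking bond: the blind forecast of 2.05 Å for C6-O5 at the transition state came out 0.23 Å too short. On the forming bond: the forecast of 2.00 Å for C4-O5 came out 0.34 Å too short. On where the saddle point stands between the two sides: the blind forecast that the transition state would be central holds: the transition state is central.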